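`CCC(=O)[C:4]1=[CH:5][O:3][C:2]1(C)C`

Note to self on one swapped group. Both reactants are four-membered rings of O3, C2, C4 and C5, with two methyl groups on C2 and one hydrogen on C5: `CCC(=O)[C:4]1=[CH:5][O:3][C:2]1(C)C` for the propanoyl member and `C[C:2]1(C)[O:3][CH:5]=[C:4]1C(F)(F)F` for the trifluoromethyl member. The one thing that differs is the group on C4. Propanoyl brings a carbonyl carbon onto C4; trifluoromethyl brings a carbon with three fluorines. As drawn, the two reactions are `CCC(=O)[C:4]1=[CH:5][O:3][C:2]1(C)C>>CCC(=O)[C:4]([CH:5]=[O:3])=[C:2](C)C` and `C[C:2]1(C)[O:3][CH:5]=[C:4]1C(F)(F)F>>C[C:2](C)=[C:4](C(F)(F)F)[CH:5]=[O:3]`. Read off the drawings, O3-C2 breaks, and no new pair of atoms is joined. C4-C2 rises to a double bond, O3-C5 rises to a double bond, and C5-C4 drops to a single bond. The group in question stands next to the bond that breaks: C4 is bonded to C2, and C2 is one end of O3-C2.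

Questions to keep in front of me. What does the swap do to the barrier? How long is O3-C2 at each saddle point, and where along the path does each one stand? What charge sits on each end of that bond? Where does each step end?

Energies need a convention: the level is ωB97M-V/def2-TZVP//B3LYP-D3(BJ)/def2-SVP in the gas phase, the energies are given in electronic energy and a barrier is counted from the reactant at its lowest located minimum, unless something else is named. With that settled, the swap itself: going from the propanoyl member to the trifluoromethyl member raises the barrier in electronic energy above the reactant at its lowest located minimum at ωB97M-V/def2-TZVP//B3LYP-D3(BJ)/def2-SVP in the gas phase by 3.1 kcal/mol, from 23.5 kcal/mol to 26.6 kcal/mol.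

Now the two saddle points. By bond order is meant the Wiberg bond order in the IAO basis, by charge the IAO charge, at B3LYP-D3(BJ)/def2-SVP. Where each one stands on the path: the transition state of the propanoyl member is late, while the transition state of the trifluoromethyl member is central. The bond to ask about next is O3-C2, the one whose carbon end is bonded to the carbon bearing the swapped group. The optimised structures have O3-C2 at 2.13 Å at the transition state of the propanoyl member, against O3-C2 at 2.10 Å at the transition state of the trifluoromethyl member. Staying with that bond, its carbon end carries a charge of 0.31 e on C2 at the transition state of the propanoyl member, against a charge of 0.29 e on C2 at the transition state of the trifluoromethyl member. At its oxygen end, the charge on O3 at the transition state of the propanoyl member, -0.45 e, and that at the transition state of the trifluoromethyl member, -0.46 e, are about the same.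

Then the end of the path. Both products are open chains, with O3 double-bonded to C5 and C2 double-bonded to C4, each with the swapped group still on C4. The reaction energy in electronic energy between the reactant and the product, each at its lowest located minimum at ωB97M-V/def2-TZVP//B3LYP-D3(BJ)/def2-SVP in the gas phase for the trifluoromethyl member, -16.9 kcal/mol, is lower than that for the propanoyl member, -12.9 kcal/mol.

Back to the barriers for a last look: the barrier in electronic energy above the reactant at its lowest located minimum at B3LYP-D3(BJ)/def2-SVP in the gas phase for the trifluoromethyl member, 23.0 kcal/mol, is higher than that for the propanoyl member, 19.7 kcal/mol.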